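`[cH:4]1[cH:7][n:1][n:2][cH:11][n:5]1.C1[CH:10]=[CH:8]1`

Two bonds have to be made, C7-C10 and C11-C8, and you can read them straight off the reaction: `[cH:4]1[cH:7][n:1][n:2][cH:11][n:5]1.C1[CH:10]=[CH:8]1>>C1[C@H:10]2[C@H:7]3[CH:4]=[N:5][C@H:11]([N:2]=[N:1]3)[C@@H:8]12`. What has to be broken? None is drawn as broken outright, but look at what else changes. In the six-membered ring of `[cH:4]1[cH:7][n:1][n:2][cH:11][n:5]1`, N1-N2 rises to a double bond and C4-N5 rises to a double bond, while C7-N1, N2-C11, C4-C7 and C11-N5 each drop to a single bond. In `[CH:8]1=[CH:10]C1`, C10-C8 drops to a single bond. C7 and C11 stand opposite each other in the six-membered ring, so C10 and C8 come to span it. As drawn, from left to right, this step is a Diels-Alder reaction of an azine with an alkene or allene.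

Where was the geometry found? The saddle point and the minima on both sides were optimised at B3LYP-D3(BJ)/def2-SVP, and every other level you meet here is a single point on those geometries. That leaves you two questions. How high is the barrier at the geometry's own level, and what does each of the other levels make of it?

Unless something else is named, an energy here is an electronic energy at B3LYP-D3(BJ)/def2-SVP in the gas phase and a barrier is counted from the separated molecules. The calculation gives a 7.2 kcal/mol barrier at B3LYP-D3(BJ)/def2-SVP in the gas phase, in electronic energy, above the separated molecules. What happens when you change the basis set alone? You get a 9.8 kcal/mol barrier at B3LYP-D3(BJ)/def2-TZVP//B3LYP-D3(BJ)/def2-SVP in the gas phase, in electronic energy, above the separated molecules. Now take another functional with another basis set on the same geometries, and you arrive at an 8.5 kcal/mol barrier at M06-2X/6-311+G(d,p)//B3LYP-D3(BJ)/def2-SVP in the gas phase, in electronic energy, above the separated molecules.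

Three levels remain, and they share one functional across three basis sets. The first of them yields a 10.6 kcal/mol barrier at ωB97X-D/def2-SVP//B3LYP-D3(BJ)/def2-SVP in the gas phase, in electronic energy, above the separated molecules. The second yields an 11.6 kcal/mol barrier at ωB97X-D/6-311+G(d,p)//B3LYP-D3(BJ)/def2-SVP in the gas phase, in electronic energy, above the separated molecules. The third yields a 13.1 kcal/mol barrier at ωB97X-D/def2-TZVP//B3LYP-D3(BJ)/def2-SVP in the gas phase, in electronic energy, above the separated molecules.

And the energy of the whole step, from the two molecules to the bridged product? Begin again at the geometry's own level, with a reaction energy of -39.1 kcal/mol at B3LYP-D3(BJ)/def2-SVP in the gas phase, in electronic energy, between the separate, relaxed molecules of the two sides. Beside it stands a reaction energy of -34.5 kcal/mol at B3LYP-D3(BJ)/def2-TZVP//B3LYP-D3(BJ)/def2-SVP in the gas phase, in electronic energy, between the separate, relaxed molecules of the two sides. Next you have a reaction energy of -42.1 kcal/mol at M06-2X/6-311+G(d,p)//B3LYP-D3(BJ)/def2-SVP in the gas phase, in electronic energy, between the separate, relaxed molecules of the two sides. The last three entries are a reaction energy of -44.2 kcal/mol at ωB97X-D/def2-SVP//B3LYP-D3(BJ)/def2-SVP in the gas phase, in electronic energy, between the separate, relaxed molecules of the two sides, a reaction energy of -42.0 kcal/mol at ωB97X-D/6-311+G(d,p)//B3LYP-D3(BJ)/def2-SVP in the gas phase, in electronic energy, between the separate, relaxed molecules of the two sides and a reaction energy of -40.0 kcal/mol at ωB97X-D/def2-TZVP//B3LYP-D3(BJ)/def2-SVP in the gas phase, in electronic energy, between the separate, relaxed molecules of the two sides.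

Now go back to the barrier and set each level against the geometry's own, in the same order. Start with the change of basis set: from B3LYP-D3(BJ)/def2-SVP to B3LYP-D3(BJ)/def2-TZVP//B3LYP-D3(BJ)/def2-SVP the barrier, counted from the separated molecules, rises by 2.6 kcal/mol; both barriers are in electronic energy in the gas phase. Take the next level in line: from B3LYP-D3(BJ)/def2-SVP to M06-2X/6-311+G(d,p)//B3LYP-D3(BJ)/def2-SVP the barrier, counted from the separated molecules, rises by 1.3 kcal/mol; both barriers are in electronic energy in the gas phase. Then come the three remaining levels, and here is the one with the basis set of the geometry's own level: from B3LYP-D3(BJ)/def2-SVP to ωB97X-D/def2-SVP//B3LYP-D3(BJ)/def2-SVP the barrier, counted from the separated molecules, rises by 3.4 kcal/mol; both barriers are in electronic energy in the gas phase. Its neighbour comes next: from B3LYP-D3(BJ)/def2-SVP to ωB97X-D/6-311+G(d,p)//B3LYP-D3(BJ)/def2-SVP the barrier, counted from the separated molecules, rises by 4.4 kcal/mol; both barriers are in electronic energy in the gas phase. That leaves one level for you to read: from B3LYP-D3(BJ)/def2-SVP to ωB97X-D/def2-TZVP//B3LYP-D3(BJ)/def2-SVP the barrier, counted from the separated molecules, rises by 5.9 kcal/mol; both barriers are in electronic energy in the gas phase.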